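In `C/[CH:7]=[CH:6]/[CH:1]=[CH:9]\[C:2](c1ccncc1)=[C:5]=O>>C[C@H:7]1[CH:6]=[CH:1][CH:9]=[C:2](c2ccncc2)[C:5]1=O`, which bonds have to be made and broken, and what barrier does the step have?

As drawn, from left to right, this step is a six-electron ring closure of a dienylketene to a cyclohexa-2,4-dienone.

One bond forms, C5-C7, and no bond breaks outright. Along the chain, C6-C7 drops to a single bond, C1-C6 rises to a double bond, C9-C1 drops to a single bond, C2-C9 rises to a double bond, and C5-C2 drops to a single bond. The reactant is an open chain. C7, at one end of the reacting chain, bears a methyl group and one hydrogen, and that methyl group stands trans to C1 across the C6-C7 double bond. At the other end, C5 is the central carbon of the ketene unit, double-bonded to C2 and to oxygen. C2 carries a pyridyl ring, attached at the carbon opposite its nitrogen. The C9-C1 double bond has C6 and C2 cis. The product holds a new six-membered all-carbon ring, closed by C5-C7: C5 is now a ring ketone carbon, and C7 a stereocentre bearing the methyl group and hydrogen.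

Gas phase, electronic energies, barriers from the reactant at its lowest located minimum; the geometries come from B3LYP-D3(BJ)/def2-SVP. From B3LYP-D3(BJ)/def2-SVP to ωB97M-V/def2-TZVP this step's barrier goes from 8.7 kcal/mol to 12.5 kcal/mol: by +3.8 kcal/mol. Over 115 steps of the class, computed alike, that change has a median of +2.8 kcal/mol; its middle eight tenths run from +2.0 kcal/mol to +3.5 kcal/mol: this step lies over the upper end of that span. For a next step computed alike expect the barrier at ωB97M-V/def2-TZVP within 0.8 kcal/mol of its barrier at B3LYP-D3(BJ)/def2-SVP plus the class's median: of the steps counted, eight of ten or more bear that out. On this step itself the barrier at B3LYP-D3(BJ)/def2-SVP lies 3.8 kcal/mol from the one at ωB97M-V/def2-TZVP; the median added brings it to 11.5 kcal/mol, 1.0 kcal/mol away: outside the allowance. The 115 steps counted include this step.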